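The case is the addition of `CO[B:9](OC)[CH2:5]/[CH:8]=[CH:4]/Cl` to `C=C[CH:3]=[O:7]`, written in full as `CO[B:9](OC)[CH2:5]/[CH:8]=[CH:4]/Cl.C=C[CH:3]=[O:7]>>C=C[C@@H:3]([C@H:4](Cl)[CH:8]=[CH2:5])[O:7][B:9](OC)OC`. Read as drawn, the boron atom B9 carries two methoxy groups and the methylene carbon C5. C5 is joined to C8, and C8 is doubly bonded to C4, which bears the chlorine atom. In the other molecule the carbonyl carbon C3 carries a vinyl group and is doubly bonded to O7. The product `C=C[C@@H:3]([C@H:4](Cl)[CH:8]=[CH2:5])[O:7][B:9](OC)OC` shows what has to happen. C4-C3 forms and B9-O7 forms, while C5-B9 breaks. C8-C5 rises to a double bond, C4-C8 drops to a single bond, and O7-C3 drops to a single bond. At the saddle point the six reacting atoms C3, C4, C8, C5, B9 and O7 make up a ring of six atoms, and the optimised structure has it as a boat.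

The saddle point and the minima on both sides were optimised at B3LYP-D3(BJ)/def2-SVP; every other level enters as a single point on those geometries. Two questions are open for this saddle point. By how much does the barrier differ when another level takes the place of the geometry's own? And how high is the barrier at each of them?

A convention is needed at this point: the level is B3LYP-D3(BJ)/def2-SVP in the gas phase and the energies are given in electronic energy, unless something else is named; a barrier is counted from the separated molecules.

The shifts are taken in the order of the level names, beginning with the levels that keep the geometry's functional. Set against B3LYP-D3(BJ)/def2-SVP, B3LYP-D3(BJ)/6-31G(d)//B3LYP-D3(BJ)/def2-SVP raises the barrier, counted from the separated molecules, by 2.1 kcal/mol, both in electronic energy in the gas phase. With the triple-zeta basis set, set against B3LYP-D3(BJ)/def2-SVP, B3LYP-D3(BJ)/def2-TZVP//B3LYP-D3(BJ)/def2-SVP raises the barrier, counted from the separated molecules, by 7.0 kcal/mol, both in electronic energy in the gas phase. The remaining two levels pair a second functional with two basis sets. Set against B3LYP-D3(BJ)/def2-SVP, M06-2X/6-31G(d)//B3LYP-D3(BJ)/def2-SVP raises the barrier, counted from the separated molecules, by 2.1 kcal/mol, both in electronic energy in the gas phase. For the other of the pair, set against B3LYP-D3(BJ)/def2-SVP, M06-2X/6-311+G(d,p)//B3LYP-D3(BJ)/def2-SVP raises the barrier, counted from the separated molecules, by 5.6 kcal/mol, both in electronic energy in the gas phase.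

The barriers themselves come next, in the same order. The geometry's own level yields a barrier of 6.0 kcal/mol in electronic energy above the separated molecules at B3LYP-D3(BJ)/def2-SVP in the gas phase. The first single point returns a barrier of 8.1 kcal/mol in electronic energy above the separated molecules at B3LYP-D3(BJ)/6-31G(d)//B3LYP-D3(BJ)/def2-SVP in the gas phase. Next stands a barrier of 13.0 kcal/mol in electronic energy above the separated molecules at B3LYP-D3(BJ)/def2-TZVP//B3LYP-D3(BJ)/def2-SVP in the gas phase. The second functional brings a barrier of 8.1 kcal/mol in electronic energy above the separated molecules at M06-2X/6-31G(d)//B3LYP-D3(BJ)/def2-SVP in the gas phase. The series of barriers closes with a barrier of 11.6 kcal/mol in electronic energy above the separated molecules at M06-2X/6-311+G(d,p)//B3LYP-D3(BJ)/def2-SVP in the gas phase.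

What these five values show is confined to this saddle point and these levels. The reaction energies are a separate matter, and two of them mark the case. The calculation finds a reaction energy in electronic energy between the separate, relaxed molecules of the two sides at B3LYP-D3(BJ)/def2-SVP in the gas phase that comes to -42.8 kcal/mol. Its counterpart is a reaction energy in electronic energy between the separate, relaxed molecules of the two sides at M06-2X/6-311+G(d,p)//B3LYP-D3(BJ)/def2-SVP in the gas phase that comes to -44.2 kcal/mol.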